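The forecaster thought first of the ester group on seeing `COC(=O)[N:7]=[N+:3]=[N-:4].C[C:9](C1OCCO1)=[CH2:5]>>COC(=O)[N:7]1[N:3]=[N:4][CH2:5][C@:9]1(C)C1OCCO1`. It reasoned that this group on N7 should make the azide more electrophilic. As drawn, from left to right, this step is a 1,3-dipolar cycloaddition of an azide to an alkene. Partner A is `COC(=O)[N:7]=[N+:3]=[N-:4]`, which bears N3, N4 and N7, and partner B is `[CH2:5]=[C:9](C)C1OCCO1`, which bears C5 and C9.

The drawing can be read atom by atom. N7 carries the ester group and stands at one end of the chain of three nitrogens, N4 stands at the other end, and N3 lies between them. C5 is the methylene end of the alkene, and C9 carries the methyl group and the dioxolane ring. As drawn, N7-C9 and N4-C5 form, so a ring of five atoms closes, with N3 as its third nitrogen.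

The forecaster judged that the alkene had no strong donor or acceptor on it. It expected a barrier that the ester group would lower somewhat; it thought the plain alkene would still keep the step fairly demanding. The forecaster expected N4-C5 to be the shorter of the two new bonds at the saddle point and N7-C9 the longer. It reasoned that N4 would meet an open methylene end at C5. The forecaster argued that the methyl group and the dioxolane ring on C9 would hold N7-C9 back, and that the ester group would make N7 a poorer nucleophile. The forecaster concluded that the transition state would be early, because the ring should be only partly formed at the saddle and the alkene double bond only partly lengthened.

Now the calculation, beginning with the course of the step. The path runs in one stage. The saddle point on that path has a single imaginary frequency of 313i cm-1.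

How far apart do the reacting atoms stand there? The optimised structure has an N7-C9 distance of 2.22 Å at the transition state. The forecast of 2.40 Å for N7-C9 was 0.18 Å too long. Its partner bond comes in at an N4-C5 distance of 2.13 Å. The forecast of 2.20 Å for N4-C5 was 0.07 Å too long, which counts as a hit. Set side by side, N4-C5 at the transition state, 2.13 Å, is shorter than N7-C9, 2.22 Å. The finished ring has an N7-C9 distance of 1.48 Å at the product end of the path and an N4-C5 distance of 1.47 Å.

The next question is what the climb costs, and the energies need their convention first: the setting, unless another is named: electronic energy, ωB97M-V/def2-TZVP//B3LYP-D3(BJ)/def2-SVP, the gas phase, with a barrier measured from the complex of the two partners. Bending each partner into its saddle-point shape has a price, and for the two partners the electronic distortion energy of partner B at B3LYP-D3(BJ)/def2-SVP in the gas phase, 8.3 kcal/mol, is smaller than that of partner A, 23.8 kcal/mol. The balance of that price against the attraction between the partners comes next: the 23.8 kcal/mol of electronic energy to distort partner A, the 8.3 kcal/mol of electronic energy to distort partner B and the electronic interaction energy of -20.8 kcal/mol between them add up to the barrier of 11.3 kcal/mol in electronic energy above the separated molecules at B3LYP-D3(BJ)/def2-SVP in the gas phase. The climb from the complex itself comes to a 23.6 kcal/mol barrier in electronic energy above the complex of the two partners at ωB97M-V/def2-TZVP//B3LYP-D3(BJ)/def2-SVP in the gas phase. The blind forecast of 20.0 kcal/mol for the barrier in electronic energy above the complex of the two partners at ωB97M-V/def2-TZVP//B3LYP-D3(BJ)/def2-SVP in the gas phase was 3.6 kcal/mol too low. Across the whole step the calculation finds a -29.6 kcal/mol reaction energy in electronic energy between the minima at the two ends of the path at ωB97M-V/def2-TZVP//B3LYP-D3(BJ)/def2-SVP in the gas phase.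

What remains is the electronic picture of the saddle point and its place on the path. For the bonds and atoms, the bond orders are of Wiberg's kind, in the IAO basis and the charges are IAO charges, at B3LYP-D3(BJ)/def2-SVP. Between the two molecules, partner A has taken up 0.13 e of charge at the transition state, and partner B has given up 0.13 e of charge at the transition state. The two new bonds show a bond order of 0.25 for N7-C9 at the transition state and a bond order of 0.37 for N4-C5. The bonds of the starting framework stand at a bond order of 1.34 for N7-N3, a bond order of 1.53 for C9-C5 and a bond order of 2.15 for N3-N4.

How far along the way are the new bonds? N7-C9 stands at 27% of its change in bond order, and N4-C5 stands at 37% of its change in bond order. On average the two forming bonds stand at 32% of their change in bond order, and the structure has a synchronicity of 0.84 at the transition state. On the position of the saddle point along the path, the blind forecast that the transition state would be early holds: the saddle point is early.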